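How far along its path does the saddle point of the step drawn here lie, how does that position go with the reaction energy, within its class and from class to class, and does this step go with its class?

In `N#CC[N:7]1[C:9](=[O:1])[C:3](=[O:2])[CH:6]=[C:10]1c1ccccc1>>N#CC/[N:7]=[C:10](\c1ccccc1)[CH:6]=[C:3]=[O:2].[C-:9]#[O+:1]`, the groups on and next to the reacting atoms can be read off directly. N7 carries a cyanomethyl group, with a methylene carbon between that nitrogen and the cyano group. C10 carries a phenyl group and is bonded to N7 and to C6. C6 carries one hydrogen. C9 carries O1 as a carbonyl oxygen, C3 carries O2 as a carbonyl oxygen, and these two carbonyl carbons are bonded to each other. The reactant `N#CC[N:7]1[C:9](=[O:1])[C:3](=[O:2])[CH:6]=[C:10]1c1ccccc1` is a five-membered ring of one nitrogen and four carbons. Going round it, the ring atoms run N7, C9, C3, C6, C10 and back to N7, and C6 and C10 are joined by the ring's one carbon-carbon double bond. The products are the open chain `N#CC/N=C(/C=C=O)c1ccccc1`, whose one remaining ring is the phenyl group, and `[C-]#[O+]`.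

As drawn, from left to right, this step is a loss of carbon monoxide from a pyrrole-2,3-dione to an imidoylketene.

Two bonds break in this step, N7-C9 and C9-C3, and they meet at the same atom, C9, which stands between N7 and C3 in the ring. No new bond forms between atoms that were apart in the reactant. C9 leaves with O1 and with no other atom. C9-O1 rises to a triple bond, and the drawn product carries a negative formal charge on C9 and a positive one on O1. What remains of the ring is the chain N7, C10, C6, C3, O2. Along this chain, N7-C10 rises to a double bond, C6-C10 drops to a single bond and C3-C6 rises to a double bond. C3-O2 is drawn double on both sides. C3 ends with two neighbours, C6 and O2, joined to it by double bonds. N7 ends with two neighbours as well, C10 and the methylene carbon of the cyanomethyl group. The phenyl group stays on C10, the cyanomethyl group on N7 and the hydrogen on C6.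

How far a bond has come means the share that it has made of its change in Wiberg bond order between the path's two ends; energies are electronic, at B3LYP-D3(BJ)/def2-SVP, in the gas phase, counted from the minimum at the reactant end of the path. This step's barrier is 43.4 kcal/mol and its reaction energy +34.9 kcal/mol. The saddle point in numbers: N7-C9 2.07 Å (bond order 0.33) and C9-C3 2.25 Å (bond order 0.25). There the two breaking bonds have come 71% of their way on the mean; in its class, 227 steps computed alike, the median is 74% and eight of ten lie between 71% and 77%: this step lies at the lower edge of that span, within a point of its end. Halved at the median of their reaction energies, +38.0 kcal/mol, these steps show a median of 73% at the saddle points of the less uphill half and of 76% in the other half: in this class the bonds have come less far at the saddle points of the less uphill steps; this step is of the less uphill half. From class to class: of the 167 classes computed alike, the third whose median reaction energies are the most downhill (-107.9 kcal/mol to -35.0 kcal/mol) has its classes' saddle points at a median of 26%, the middle third 39%, the third at the uphill end (-7.8 kcal/mol to +38.4 kcal/mol) 51%; this step's class, at +38.0 kcal/mol, is of the last third; for related steps textbooks know this direction, the more downhill the earlier the saddle point, as the Hammond postulate. In this step's class the bonds have come within 3 points of the class's median in eight of ten or more of the steps: so much to allow for on a next step of the class; less far the less uphill that next step is. This step's reaction energy is better taken from ωB97M-V/def2-TZVP, which on the same geometries gives +25.4 kcal/mol. At ωB97M-V/def2-TZVP the median reaction energy for this step's class would be about +29 kcal/mol in place of +38.0 kcal/mol.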